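As drawn in `[H]/N=[CH:9]\[C:6](=[CH:3]\OC)[NH2:2]>>[H]/N=[CH:9]\[CH:3](OC)[C-:6]=[NH2+:2]`, the reacting carbon C6 carries an amino group through N2, its neighbour C3 carries a methoxy group and one hydrogen, and C9, the carbon of an imine group, is bonded to C6 and bears one hydrogen. A class here gathers steps in which the same bonds change; in this step a carbon-carbon bond forms, a carbon-carbon bond breaks, a carbon-nitrogen single bond becomes a double bond and a carbon-carbon double bond becomes a single bond; its fellow members are steps that start from one molecule, from a public data set, recomputed here. Of a structure only the changing bonds, and which of them have an atom in common, decide on membership; 10 non-hydrogen atoms is the largest member's size. The reactant is a neutral open chain with no formal charges. C6 bears no hydrogen, and its three neighbours are N2, C3 and C9. N2 bears two hydrogens. The double bond C6-C3 joins the two carbons between which the imine group changes its place. C6-C9 breaks and C3-C9 forms in the same step, which shifts the imine group from C6 to its neighbour C3. C6-C3 drops to a single bond, and C6-N2 rises to a double bond. At the saddle point, C3, C6 and C9 form a three-membered ring, and N2 lies outside it. In the product `[H]/N=[CH:9]\[CH:3]([C-:6]=[NH2+:2])OC`, C3 is a saturated carbon with single bonds to its hydrogen, the methoxy oxygen, C6 and C9. C6 now has just two neighbours, C3 and N2, and bears a formal negative charge. N2, still with its two hydrogens, bears a formal positive charge, on the atom next to C6. Measured from the minimum at the reactant end of the path, the two barriers share one level, B3LYP-D3(BJ)/def2-SVP, which also gave geometries and harmonic frequencies; the gas counts as ideal, 1 atm, 298.15 K; in this class one molecule passes through the saddle point. A Gibbs free energy of activation adds to the electronic barrier the changes in zero-point energy, thermal enthalpy and, times minus the temperature, entropy. In free energy the barrier of this step reads 56.2 kcal/mol, in electronic energy 56.9 kcal/mol: they differ by the correction, -0.7 kcal/mol. 110 steps of the class are counted: their median correction is -1.6 kcal/mol, and four of five run from -2.5 kcal/mol to -0.8 kcal/mol; this step's correction lies over that range. To estimate a further step of this class, take 1.6 kcal/mol off its electronic barrier and expect to be within 0.9 kcal/mol, as for at least four in five counted steps. Tried on this step: 56.9 kcal/mol with 1.6 kcal/mol taken off comes to 55.3 kcal/mol; the calculation gives 56.2 kcal/mol: 0.9 kcal/mol off, inside the margin; the margin is the greater distance from the median to an end of the range, so a step past the end nearer the median may still fall inside it.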